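Bonds to make and break in `CCC[C:7]([CH:3]=[CH2:6])=[CH2:5].FC[CH:2]=[O:4]>>CCC[C:7]1=[CH:3][CH2:6][C@H:2](CF)[O:4][CH2:5]1`: C6-C2 and C5-O4 are the new bonds, and no pair of atoms comes apart outright. C2-O4 drops to a single bond, C7-C5 drops to a single bond and C6-C3 drops to a single bond, while C3-C7 rises to a double bond. C7 carries the propyl chain and C2 carries the fluoromethyl group. Reading round the product gives C7, C3, C6, C2, O4 and C5, a six-membered ring, so C5 is tied back to C7.

The step drawn here, read from left to right, is a hetero-Diels-Alder reaction of a diene with a heterodienophile.

The geometries come from B3LYP-D3(BJ)/def2-SVP in the gas phase: the saddle point and the minima on both sides were optimised there. At the saddle point the reacting atoms form a ring of six atoms, and the transition state is exo. B3LYP/def2-SVP and B3LYP/6-31G(d) are single points on those geometries.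

Open questions for this one saddle point: what does each change of level do to the barrier? How high is the barrier at each level? And what happens to the reaction energy?

For these notes, unless the sentence names something else, read every energy as electronic energy at B3LYP-D3(BJ)/def2-SVP in the gas phase and every barrier as measured from the separated molecules. Take the level that shares the basis set of the geometry's level, then the level with the other basis set. From B3LYP-D3(BJ)/def2-SVP to B3LYP/def2-SVP//B3LYP-D3(BJ)/def2-SVP the barrier, counted from the separated molecules, rises by 7.1 kcal/mol; both barriers are in electronic energy in the gas phase. For the other basis set, from B3LYP-D3(BJ)/def2-SVP to B3LYP/6-31G(d)//B3LYP-D3(BJ)/def2-SVP the barrier, counted from the separated molecules, rises by 6.5 kcal/mol (this shift includes the effect of dropping the dispersion correction); both barriers are in electronic energy in the gas phase.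

Now the barriers themselves, in the same order, starting at the geometry's own level. The calculation gives a 15.8 kcal/mol barrier in electronic energy above the separated molecules at B3LYP-D3(BJ)/def2-SVP in the gas phase. Beside it stands a 22.9 kcal/mol barrier in electronic energy above the separated molecules at B3LYP/def2-SVP//B3LYP-D3(BJ)/def2-SVP in the gas phase. The third value is a 22.3 kcal/mol barrier in electronic energy above the separated molecules at B3LYP/6-31G(d)//B3LYP-D3(BJ)/def2-SVP in the gas phase.

Now the two ends of the step, the reactants and the ring. They are separated by a reaction energy of -31.6 kcal/mol in electronic energy between the separate, relaxed molecules of the two sides at B3LYP-D3(BJ)/def2-SVP in the gas phase. The single points on the minima give a reaction energy of -26.4 kcal/mol in electronic energy between the separate, relaxed molecules of the two sides at B3LYP/def2-SVP//B3LYP-D3(BJ)/def2-SVP in the gas phase. The remaining level gives a reaction energy of -26.1 kcal/mol in electronic energy between the separate, relaxed molecules of the two sides at B3LYP/6-31G(d)//B3LYP-D3(BJ)/def2-SVP in the gas phase.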